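Which atoms join when the azide `CS(=O)(=O)[N:8]=[N+:1]=[N-:4]` adds to the alkyne `OC[C:3]#[CH:6]`, and what barrier does each orientation have?

N8 of the azide carries the methylsulfonyl group. N1 is the central nitrogen with the formal positive charge, and N4 is the terminal nitrogen with the formal negative charge. In the alkyne, C3 carries the hydroxymethyl group and C6 carries one hydrogen, and a triple bond joins these two carbons.

Two new bonds must join the molecules into a ring, and the two azide ends can meet the two alkyne carbons in two ways. The substituted carbon at substituted nitrogen path is drawn as `CS(=O)(=O)[N:8]=[N+:1]=[N-:4].OC[C:3]#[CH:6]>>CS(=O)(=O)[n:8]1[n:1][n:4][cH:6][c:3]1CO`. Here N8-C3 forms and N4-C6 forms, and the product is `CS(=O)(=O)[n:8]1[n:1][n:4][cH:6][c:3]1CO`. On the substituted carbon at terminal nitrogen path, N8-C6 forms and N4-C3 forms, and the product is `CS(=O)(=O)[n:8]1[cH:6][c:3](CO)[n:4][n:1]1`. Each product holds a five-membered ring of three nitrogens and two carbons. In the former product, C3 is bonded to N8, the nitrogen bearing the sulfonyl group. In the latter, C3 is bonded to N4 and C6 is bonded to N8.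

The forecaster reasoned that the sulfonyl group would make the azide strongly electron-poor. It reasoned that the alkyne would donate into the empty orbital of the azide. The forecaster thought that the decisive new bond would be the one to N4. The forecaster argued that the hydroxymethyl group would make C6 the better nucleophilic site. This pairing of N4 with C6 would force N8 onto C3. The forecaster expected a penalty from the hydroxymethyl group standing beside the sulfonyl group. It judged that the electronic pairing should outweigh this penalty. It thought that a hydroxyl hydrogen of the group on C3 might give a small extra attraction by leaning toward a sulfonyl oxygen. The forecaster expected that the substituted carbon at substituted nitrogen path would have the lower barrier. It judged that the margin would be small.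

Unless something else is named, barriers are counted from the separated molecules and given in electronic energy, in the gas phase, at ωB97M-V/def2-TZVP//B3LYP-D3(BJ)/def2-SVP. The blind forecast that the substituted carbon at substituted nitrogen path would have the lower barrier holds: the barrier in electronic energy above the separated molecules at ωB97M-V/def2-TZVP//B3LYP-D3(BJ)/def2-SVP in the gas phase on the substituted carbon at terminal nitrogen path, 18.8 kcal/mol, is higher than that on the substituted carbon at substituted nitrogen path, 14.3 kcal/mol. The blind forecast of 2.0 kcal/mol for the gap by which the substituted carbon at substituted nitrogen path would lie below the other, both barriers taken in electronic energy above the separated molecules at ωB97M-V/def2-TZVP//B3LYP-D3(BJ)/def2-SVP in the gas phase, came out 2.5 kcal/mol too small.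

Now to the transition states. The bond orders are of Wiberg's kind, in the IAO basis, at B3LYP-D3(BJ)/def2-SVP. The transition state is early in both paths. At the transition state of the substituted carbon at substituted nitrogen path, the reacting atoms form a ring of five atoms. N8-C3 stands at 18% of its change in bond order at the transition state of the substituted carbon at substituted nitrogen path, and N4-C6 stands at 25% of its change in bond order. The other pair of forming bonds comes next. N8-C6 stands at 22% of its change in bond order at the transition state of the substituted carbon at terminal nitrogen path, and N4-C3 stands at 22% of its change in bond order. At the transition state of the substituted carbon at terminal nitrogen path, N8-C6 and N4-C3 are about equally far along.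

The substituted carbon at substituted nitrogen path is favoured over the substituted carbon at terminal nitrogen path, of the paths computed. Turning to the energy gap, the barrier in electronic energy above the separated molecules at ωB97M-V/def2-TZVP//B3LYP-D3(BJ)/def2-SVP in the gas phase of the substituted carbon at terminal nitrogen path lies 4.5 kcal/mol above that of the substituted carbon at substituted nitrogen path.

What sets the two saddle points apart? Overall progress is the opening question, and the mean share of their change in bond order that the two forming bonds have made at the transition state of the substituted carbon at substituted nitrogen path, 22%, and that at the transition state of the substituted carbon at terminal nitrogen path, 22%, are about the same. Synchronicity is the next question, and the synchronicity at the transition state of the substituted carbon at substituted nitrogen path, 0.84, is smaller than that at the transition state of the substituted carbon at terminal nitrogen path, 1.00. On the product side, the reaction energy in electronic energy between the separate, relaxed molecules of the two sides at ωB97M-V/def2-TZVP//B3LYP-D3(BJ)/def2-SVP in the gas phase on the substituted carbon at substituted nitrogen path, -68.5 kcal/mol, and that on the substituted carbon at terminal nitrogen path, -67.8 kcal/mol, are about the same. For the same two saddle points, the barrier in electronic energy above the separated molecules at B3LYP-D3(BJ)/def2-SVP in the gas phase on the substituted carbon at terminal nitrogen path, 12.1 kcal/mol, is higher than that on the substituted carbon at substituted nitrogen path, 4.9 kcal/mol.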